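`CC(C)O[C:4](=[O:8])[CH:3]=[C:7]=[O:9].c1csc([CH:6]=[O:10])c1`

I start with the drawing. C4 carries the isopropoxy group and a double bond to O8. Next to it sits C3, a carbon with one hydrogen. C3 is double-bonded to C7, and C7 is the central carbon of a ketene, double-bonded to O9. On the other molecule, C6 carries a thiophene ring and one hydrogen, and it is double-bonded to O10. Now I write the step down: `CC(C)O[C:4](=[O:8])[CH:3]=[C:7]=[O:9].c1csc([CH:6]=[O:10])c1>>CC(C)O[C:4]1=[CH:3][C:7](=[O:9])[O:10][C@@H:6](c2cccs2)[O:8]1`. Two bonds form: O8-C6 and C7-O10. The drawn product holds a six-membered ring. C4-C3 rises to a double bond. O8-C4 drops to a single bond. C3-C7 drops to a single bond. C6-O10 drops to a single bond. The step drawn here, read from left to right, is a [4+2] cycloaddition of an alpha-oxoketene with a carbonyl compound to a 1,3-dioxin-4-one.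

Now, what would one expect from these structures? The forecaster reasoned that the ester group would make the ketene carbon C7 strongly electrophilic. It thought that a lone pair on O10 would attack C7 with ease. So C7-O10 should lead the motion. The forecaster judged O8 to be a weak nucleophile. It reasoned that C6 would turn electrophilic only once O10 had started to donate into C7. O8-C6 should therefore lag. The forecaster expected a single transition state and no intermediate to split the path into two stages. It expected that transition state to sit at a central place on the path. The forecaster thought that attack in the plane of the ketene would avoid the usual cost of a pericyclic geometry, and it guessed a barrier on that footing.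

I turn to the calculation and fix its terms. What follows is electronic energy at B3LYP-D3(BJ)/def2-SVP in the gas phase wherever nothing else is named, with each barrier counted from the complex of the two partners. The bond orders are of Wiberg's kind, in the IAO basis.

I look at O8-C6 and C7-O10: at 49% of the stretch of the path in which the bonds change the electronic energy at B3LYP-D3(BJ)/def2-SVP in the gas phase is 8.3 kcal/mol above the complex of the two partners, with O8-C6 at 2.15 Å (bond order 0.18), C7-O10 at 1.88 Å (0.35).

Where does the transition state lie? The transition state lies at 54% of the stretch of the path in which the bonds change. The blind forecast that the transition state would be central does not hold: judged by how far the bond changes have come, the transition state is early.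

How high is the barrier? The calculation gives an 8.5 kcal/mol barrier in electronic energy above the complex of the two partners at B3LYP-D3(BJ)/def2-SVP in the gas phase. Beside it stands a 12.5 kcal/mol barrier in electronic energy above the complex of the two partners at ωB97M-V/def2-TZVP//B3LYP-D3(BJ)/def2-SVP in the gas phase. On the height, the blind forecast of 12.0 kcal/mol for the barrier in electronic energy above the complex of the two partners at B3LYP-D3(BJ)/def2-SVP in the gas phase lies 3.5 kcal/mol over the calculated value.

As to the sequence, the blind forecast that C7-O10 would change before O8-C6 along the path has the numbers leaning for it: they put C7-O10 ahead, though not by enough on every measure for a firm call.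

How many stages does the path have? The forecast that the path would run in one stage holds: along the path the bonds change in one stage.

I return to O8-C6 and C7-O10: at 98% of the stretch of the path in which the bonds change the electronic energy at B3LYP-D3(BJ)/def2-SVP in the gas phase is 3.7 kcal/mol below the complex of the two partners, with O8-C6 at 1.53 Å (bond order 0.80), C7-O10 at 1.43 Å (0.89). The point at 98% of that stretch is not the path's end: its energy stands 4.7 kcal/mol above the minimum at the product end of the path. The whole step carries a reaction energy in electronic energy between the minima at the two ends of the path at B3LYP-D3(BJ)/def2-SVP in the gas phase that comes to -8.4 kcal/mol.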